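`CS[c:7]1o[cH:2][cH:9][cH:5]1.NC(=O)[CH:8]=[CH2:3]`

Seeing a five-membered ring with two double bonds set against an alkene that bears an amide group, the forecaster thought of a cycloaddition in which the ring would supply the high-lying occupied orbital. The forecaster reasoned that the methylthio group on C7 should push electron density into the ring, and that the amide group on C8 should draw density out of the alkene. The forecaster judged the pairing of termini to be the weaker electronic match, so the barrier was expected to be raised. The forecaster also argued that the ring would pay a price for giving up its cyclic conjugation, and that the bicyclic product should lie only a short way below the starting molecules. From these points the forecaster concluded that the transition state would be central. For the lengths, the forecaster pictured C3 as the most electrophilic carbon of the alkene and mistook C7 for the diene carbon richest in electrons, though the methylthio group makes the far terminus, C2, the nucleophilic end. The bond between C3 and C7 was therefore expected to be the shorter of the two at the saddle point, with the other one expected to be longer.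

The structures as drawn fix the bookkeeping. To name the molecules, partner A is `CS[c:7]1[cH:5][cH:9][cH:2]o1`, which bears C2, C5, C7 and C9, and partner B is `[CH2:3]=[CH:8]C(N)=O`, which bears C3 and C8. C7-C3 forms and C2-C8 forms, which closes a new carbon ring across the old one and leaves the oxygen atom as a bridge between C7 and C2. C7-C5 drops to a single bond, C9-C2 drops to a single bond, C3-C8 drops to a single bond, and C5-C9 rises to a double bond. The reacting atoms form a ring of six atoms at the transition state, in the exo arrangement, with the amide carbonyl group s-cis to the C3-C8 double bond, and the path runs in one stage.

Geometry comes next. The optimised saddle point has C7-C3 measuring 2.02 Å at the transition state. For this bond, the forecast of 2.18 Å for C7-C3 is 0.16 Å longer than the calculated value. The second contact appears as C2-C8 measuring 2.19 Å. The forecast of 2.30 Å for C2-C8 is 0.11 Å longer than the calculated value and counts as a hit.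

The next question is how far the bonding has come at this point; here bond orders are Wiberg bond orders in the IAO basis and charges are IAO charges, at B3LYP-D3(BJ)/def2-SVP. The calculation finds a C7-C3 bond order of 0.50 at the transition state and a C2-C8 bond order of 0.39. Inside the old ring it shows a C5-C9 bond order of 1.60, beside a C7-C5 bond order of 1.20 and a C9-C2 bond order of 1.27. Expressed as progress, on average the two forming bonds stand at 47% of their change in bond order. As to the place of the saddle point on the path, the blind forecast that the transition state would be central holds: the transition state is central.

What remains is the height of the saddle point. By convention, what follows is electronic energy at ωB97M-V/def2-TZVP on geometries from B3LYP-D3(BJ)/def2-SVP in the gas phase wherever nothing else is named, with each barrier counted from the separated molecules. At the level of the geometry, the 25.7 kcal/mol of electronic energy to distort partner A, the 13.7 kcal/mol of electronic energy to distort partner B and the electronic interaction energy of -24.2 kcal/mol between them add up to the barrier of 15.2 kcal/mol in electronic energy above the separated molecules at B3LYP-D3(BJ)/def2-SVP in the gas phase. The reaction ends with a -17.9 kcal/mol reaction energy in electronic energy between the separate, relaxed molecules of the two sides at ωB97M-V/def2-TZVP//B3LYP-D3(BJ)/def2-SVP in the gas phase. The climb itself comes out as an 18.9 kcal/mol barrier in electronic energy above the separated molecules at ωB97M-V/def2-TZVP//B3LYP-D3(BJ)/def2-SVP in the gas phase. Against this value, the blind forecast of 22.0 kcal/mol for the barrier in electronic energy above the separated molecules at ωB97M-V/def2-TZVP//B3LYP-D3(BJ)/def2-SVP in the gas phase lies 3.1 kcal/mol over the calculated value.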